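`CC(C)O[C@@H:5]1[C:3](C)=[CH:1][S:2]1>>CC(C)O/[CH:5]=[C:3](\C)[CH:1]=[S:2]`

`C[C:3]1=[CH:1][S:2][C@H:5]1F>>C/[C:3]([CH:1]=[S:2])=[CH:5]\F`

The pair shown is made of two reactions of a single class: from left to right as drawn, a four-electron ring opening of a 2H-thiete each time.

One swap between the two structures: the isopropoxy group of the isopropoxy member is a fluorine atom in the fluoro member. Left-hand side, each member: a four-membered ring of S2, C1, C3 and C5, with a double bond between C1 and C3. Right-hand side, each member: an open chain of four atoms, C5, C3, C1 and S2, with C5 and S2 as its two ends. S2-C5 breaks, and the ring is gone. New on the right-hand side are the double bonds S2-C1 and C3-C5, and C1-C3 drops to a single bond. The swapped group stands directly on C5 on both sides. On the left-hand side, C5 is a ring atom, bonded to S2 and C3, and S2-C5 is the bond that breaks. On the right-hand side, C5 is one end of the new double bond C3-C5, and the group sits at the chain end opposite sulfur.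

Lower means further towards the negative; at 1.0 kcal/mol or less apart, two reaction energies are too close to call; both reaction energies are defined alike: the difference between the reactant and the product, each at its lowest located minimum, with the left-hand side subtracted; neither the kind of energy nor the medium changes: each number is an electronic reaction energy in the gas phase; the four numbers rest on the structures optimised at B3LYP-D3(BJ)/def2-SVP.

The reaction energies at B3LYP-D3(BJ)/def2-SVP are -15.8 kcal/mol (the isopropoxy member) and -12.8 kcal/mol (the fluoro member): the isopropoxy member is lower in reaction energy by 3.0 kcal/mol.

For the reaction energy at B3LYP-D3(BJ)/def2-TZVP the calculation returns -15.2 kcal/mol for the isopropoxy member and -11.1 kcal/mol for the fluoro member: a difference of 4.1 kcal/mol, and the isopropoxy member lies lower.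

The fluoro member's reaction energy less the isopropoxy member's equals the energy of an exchange on paper, in which the fluoro member's reaction runs forwards and the isopropoxy member's backwards.

The shifts from B3LYP-D3(BJ)/def2-SVP to B3LYP-D3(BJ)/def2-TZVP are +0.6 kcal/mol (the isopropoxy member) and +1.7 kcal/mol (the fluoro member); the difference between the two changes by 1.1 kcal/mol, from +3.0 kcal/mol to +4.1 kcal/mol.

From 45 reactions of this class 54 pairs were formed and counted: a pair's difference changes by a median of 0.5 kcal/mol, against 0.4 kcal/mol for a reaction energy alone, both as sizes; in eight pairs out of ten the change is 1.2 kcal/mol or less; a lower member is named at B3LYP-D3(BJ)/def2-SVP in 40 pairs; at B3LYP-D3(BJ)/def2-TZVP that member stays lower in 38, gives way in none, and the call is too close in 2; this pair was itself counted.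

For a pair of the class that was not counted, the difference at B3LYP-D3(BJ)/def2-TZVP can be put equal to the one at B3LYP-D3(BJ)/def2-SVP, a rule that is off by 1.2 kcal/mol or less eight times out of ten; the lower member stays the lower in 38 of 40 pairs that can be ranked; for a single reaction energy the median shift, 0.4 kcal/mol, is not above the 0.5 kcal/mol by which a difference changes; what is measured is the change of level, not the error of either level.

This pair: a change of 1.1 kcal/mol in the difference, within the 1.2 kcal/mol that covers eight pairs in ten; the isopropoxy member stays the lower member, at B3LYP-D3(BJ)/def2-SVP and at B3LYP-D3(BJ)/def2-TZVP.

How often such an estimate holds was counted on some computed cases of the class; for further cases it may hold less often.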